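`CN(C)C(=O)c1ccc(-[n:9]2[n:7][n:2][c:6](C)[n:4]2)cc1`

Bonds to break: C6-N2 and N9-N7, both in the ring on the left of `CN(C)C(=O)c1ccc(-[n:9]2[n:7][n:2][c:6](C)[n:4]2)cc1>>CN(C)C(=O)c1ccc([N-:9][N+:4]#[C:6]C)cc1.[N:2]#[N:7]`. As drawn, from left to right, this step is a loss of dinitrogen from a 2-substituted tetrazole to a nitrile imine.

Start with the reactant, `C[c:6]1[n:2][n:7][n:9](-c2ccc(C(=O)N(C)C)cc2)[n:4]1`. Its five-membered ring holds four nitrogens and one carbon, in the sequence N9, N7, N2, C6, N4, and N4 is bonded back to N9. C6 carries a methyl group. N9 carries a benzene ring, and para to N9 on that benzene ring sits the dimethylamide group, attached through its carbonyl carbon. N7 and N2 are neighbours in the ring and carry no substituent.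

Now the cuts. C6-N2 breaks on one side of that neighbouring pair and N9-N7 breaks on the other. N7 and N2 leave as `[N:2]#[N:7]`, and the N7-N2 bond is drawn triple there. No new pair of atoms gets bonded in this step: each triple bond on the right joins two atoms that are ring neighbours on the left.

The other product is `C[C:6]#[N+:4][N-:9]c1ccc(C(=O)N(C)C)cc1`, an open chain running from the benzene ring through N9 and N4 to C6 and its methyl group. The C6-N4 bond is drawn triple. N4 carries a formal positive charge and N9 a formal negative charge.

All barriers rest on electronic energies from B3LYP-D3(BJ)/def2-SVP; the structures are the gas-phase ones throughout, and a solvent model is laid on them in single-point calculations; the zero of every barrier is the reactant at its lowest located minimum. For this step the calculation gives a barrier of 39.2 kcal/mol in a conductor-like polarizable continuum model of acetonitrile and of 40.1 kcal/mol in the SMD (solvation model based on density) continuum model of acetonitrile; that makes a shift of +0.9 kcal/mol. Looking at all 274 counted steps of this class, the shifts centre on a median of +1.1 kcal/mol, with eight of ten inside +0.7 kcal/mol to +1.3 kcal/mol; this step is one of the counted; it lies within that span. If a further step of this class is in question, add 1.1 kcal/mol to its barrier in the conductor-like model of acetonitrile to estimate the one in the SMD model of acetonitrile; the margin on that is 0.4 kcal/mol, the span's greatest distance from the median; the margin is as wide as the shift scatters in the class and says nothing of a model's accuracy. This step's barrier by the rule is 39.2 kcal/mol plus 1.1 kcal/mol, which is 40.3 kcal/mol; the barrier computed in the SMD model of acetonitrile is 40.1 kcal/mol, a distance of 0.2 kcal/mol, inside the margin; without the 1.1 kcal/mol of the rule the gap is 0.9 kcal/mol.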